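Which bonds have to be made and broken in `C[Si](C)(C)[O:7][C:9][CH3:3]>>C[Si](C)(C)[O:7][CH:9]=[CH2:3]`? H3-C9 forms and H3-C3 breaks. The atom H3 starts on C3 and ends on C9, its direct neighbour, so one hydrogen changes carbon across the C3-C9 bond. The trimethylsilyl group stays on O7 from end to end and takes part in neither of these two bonds.

What is C9 at the start? In `[CH3:3][C:9][O:7][Si](C)(C)C` the atom C9 is joined to two atoms, O7 and C3, and carries no hydrogen. It is a carbene carbon. C3 is a methyl carbon with three hydrogens, H3 among them.

What stands at the end? In `[CH2:3]=[CH:9][O:7][Si](C)(C)C` the atom C9 bears O7, C3 and the former H3, and C3 is a methylene end with two hydrogens. C3-C9 rises to a double bond. The product is a silyl enol ether.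

And C9-O7? It is drawn as a single bond on both sides of the arrow, so the drawn structures alone say nothing of it.

Does the step need a partner? Each side of the arrow holds one molecule, and the two are isomers, the same atoms in a new arrangement. The whole change is one hydrogen shift between adjacent carbons.

Each number in a solvent rests on single points at the gas-phase geometries, in electronic energy at B3LYP-D3(BJ)/def2-SVP, and is set against the gas phase; the barrier is counted from the minimum at the reactant end of the path; up to 0.5 kcal/mol counts as about the same.

For the shift of H3 from C3 to C9 the calculation finds a barrier of 21.9 kcal/mol in the gas phase.

The conductor-like model raises the barrier by 0.4 kcal/mol in acetonitrile and raises it by 0.3 kcal/mol in toluene: both count as about the same as in the gas phase.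

SMD raises the barrier by 0.2 kcal/mol in acetonitrile and leaves it unchanged to the tenth of a kcal/mol in toluene: both count as about the same as in the gas phase.

For each solvent the two continuum models, the conductor-like one and SMD, give barriers within 0.5 kcal/mol of each other.

By charge is meant the IAO charge.

The named atoms are the shifting hydrogen H3, the methyl carbon C3, the carbene carbon C9 and the oxygen O7, and at them H3-C9 forms, H3-C3 breaks and C3-C9 rises to a double bond.

The named atoms bear 0.11 e more charge, whatever its sign, at the transition state than at the reactant end of the path.

Take 100 steps computed alike whose named atoms bear over 0.10 e more charge, signs aside, at the transition state: acetonitrile in the conductor-like model lowers the barrier in 62 of them, leaves it about the same in 21 and raises it in 17; this step is among the 21 with about the same barrier; in SMD acetonitrile leaves this step's barrier about the same.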